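How high is the barrier when `[Cl:8][C:9][Cl:5]` adds to `[CH:3]#[C:2]C`, and how far does it differ from one set of surroundings to another?

Let us begin with what sits on the reacting atoms. The carbene carbon C9 carries two chlorine atoms, Cl8 and Cl5, and nothing else, so as drawn it has just two bonds. The alkyne offers two carbons joined by a triple bond: C2 carries the methyl group and C3 carries a single hydrogen. The two ends of the triple bond are therefore different, one with a carbon substituent and one with hydrogen alone.

Now write the whole step out: `[Cl:8][C:9][Cl:5].C[C:2]#[CH:3]>>C[C:2]1=[CH:3][C@@:9]1([Cl:8])[Cl:5]`. Read the right-hand side atom by atom. C9 is joined to both C2 and C3, so a three-membered ring closes, and the product is a cyclopropene. C9-C3 forms and C9-C2 forms in the same step, two new bonds at one carbon. C3-C2, a triple bond on the left, is drawn as a double bond on the right. Cl8-C9 and C9-Cl5 are drawn single on both sides. The methyl group stays on C2 and the hydrogen stays on C3, so the ring's double bond has the methyl group at one end and the hydrogen at the other. C9 ends up with four bonds, two to chlorine and two to the ring carbons. Every atom on the left appears on the right, so this is an addition of C9 across C3-C2. That is the whole bond change of the step.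

Energies are electronic, at B3LYP-D3(BJ)/def2-SVP; the barrier is counted from the complex of the two partners; each number in a solvent rests on single points at the gas-phase geometries and is set against the gas phase; 0.5 kcal/mol or less counts as about the same. For the addition of C9 across C3-C2, the calculation gives a barrier of 3.7 kcal/mol in the gas phase.

For acetonitrile, the conductor-like model raises the barrier by 0.3 kcal/mol; SMD lowers it by 0.3 kcal/mol: both count as about the same as in the gas phase. For toluene, the conductor-like model raises the barrier by 0.2 kcal/mol; SMD lowers it by 0.5 kcal/mol: both count as about the same as in the gas phase. In the conductor-like model the barrier comes out about the same in acetonitrile and in toluene: 0.1 kcal/mol apart.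

By charge is meant the IAO charge. The labelled atoms are C9 with Cl8 and Cl5 on the carbene, and C2 and C3 of the alkyne; at them C9-C3 and C9-C2 form, and C3-C2 goes from triple to double as drawn. At the transition state the labelled atoms bear 0.12 e less charge, signs aside, than at the reactant end of the path. In every 100 steps computed alike whose labelled atoms bear over 0.10 e less charge, signs aside, at the transition state, acetonitrile in the conductor-like model lowers the barrier in 31, raises it in 31 and leaves it about the same in 38: this step belongs to the 38 with about the same barrier; in SMD acetonitrile leaves this step's barrier about the same.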